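`c1cc([C@@H:8]([C:4]#[CH:3])[O:1][CH:6]=[CH2:7])co1`

The bonds to be made and broken, C7-C3 and O1-C8, are read off the labelled reaction `c1cc([C@@H:8]([C:4]#[CH:3])[O:1][CH:6]=[CH2:7])co1>>c1cc([CH:8]=[C:4]=[CH:3][CH2:7][CH:6]=[O:1])co1`. The step drawn here, read from left to right, is a propargyl Claisen-type [3,3]-sigmatropic rearrangement to an allene.

The reactant is an ether whose oxygen, O1, joins two carbons. On one side stands C6, a vinyl carbon that bears one hydrogen and is double-bonded to the terminal methylene carbon C7. On the other side stands C8, a stereocentre drawn with a defined configuration, which carries one hydrogen, a furan ring attached through its three-position, and the alkyne carbon C4. The alkyne is terminal: C4 is triple-bonded to C3, and C3 bears one hydrogen. The furan is a five-membered ring, and none of its bonds stands among those that change.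

C7-C3 forms, joining the methylene end of the vinyl group to the alkyne terminus. O1-C8 breaks, detaching the oxygen from the carbon that bears the furan ring. Four bonds change their order in the same step: C6-O1 rises to a double bond, C8-C4 rises to a double bond, C7-C6 drops to a single bond, and C4-C3 drops from a triple to a double bond. At the saddle point the reacting atoms O1, C6, C7, C3, C4 and C8 form a ring of six atoms.

The product is an open-chain aldehyde with O1 as the carbonyl oxygen on C6. C7 is now a methylene link from C6 to C3, and the allene runs through C3, C4 and C8, with C8 bearing the furan ring and one hydrogen and drawn with no stereo mark.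

Geometries from B3LYP-D3(BJ)/def2-SVP; on them electronic energies in the gas phase, barriers from the reactant at its lowest located minimum. Between M06-2X/def2-TZVP and ωB97M-V/def2-TZVP this step's barrier moves by -1.0 kcal/mol: from 30.5 kcal/mol to 29.5 kcal/mol. The 112 steps of its class computed alike show -1.2 kcal/mol in the median for that change, eight of ten between -1.8 kcal/mol and -0.9 kcal/mol: this step lies inside that span. In eight of ten or more of these steps the class's median, added to the barrier at M06-2X/def2-TZVP, gave the barrier at ωB97M-V/def2-TZVP to within 0.6 kcal/mol: on a next step of the class computed alike allow for that much. For this step the sum is 29.3 kcal/mol and the barrier at ωB97M-V/def2-TZVP 29.5 kcal/mol: 0.2 kcal/mol apart, within the allowance.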